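`C/[N+:2]([CH2-:6])=[CH:1]\C.CS[C:8]#[C:4]C`

The question is what happens to the cycloaddition of an ylide with an alkyne when the group on C8 of the alkyne is a methylthio group in one member and a hydroxymethyl group in the other.

As drawn, the methylthio member is `C/[N+:2]([CH2-:6])=[CH:1]\C.CS[C:8]#[C:4]C>>CS[C:8]1=[C:4](C)[CH2:6][N:2](C)[C@H:1]1C`. The ylide `C/[N+:2]([CH2-:6])=[CH:1]\C` has a methylene end at C6, a methyl group on C1 and a methyl group on N2. The alkyne `CS[C:8]#[C:4]C` carries a methyl group on C4 and the sulfur of the methylthio group on C8. In the other member the alkyne is `C[C:4]#[C:8]CO`, with the hydroxymethyl group joined to C8 through its methylene carbon. The one change sits directly on C8, an atom that gains a bond. C1-C8 and C6-C4 form, a ring of five atoms closes, C1-N2 drops to a single bond, and C4-C8 drops from a triple to a double bond.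

The forecaster reasoned that the ylide would supply the high-lying occupied orbital, and that the barrier would depend mostly on how low the empty orbital of the alkyne lay. It reasoned that the hydroxymethyl group would barely touch the alkyne orbitals and would offer no conjugative help to charge at C8. It thought that this member would behave close to a plain alkyne with two alkyl groups. The forecaster reasoned that the low-lying empty orbitals of sulfur would mix with the alkyne pi system. It reasoned that this mixing would lower the acceptor orbital and stabilize negative charge gathering on C8. It judged that the electronic gain should outweigh the cost of the size of sulfur next to C1-C8. The forecaster expected the methylthio member to have the lower barrier by a moderate margin.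

The setting, unless another is named: electronic energy, ωB97M-V/def2-TZVP//B3LYP-D3(BJ)/def2-SVP, the gas phase, with a barrier measured from the separated molecules. On the order of the two barriers, the blind forecast that the methylthio member would have the lower barrier holds: the barrier in electronic energy above the separated molecules at ωB97M-V/def2-TZVP//B3LYP-D3(BJ)/def2-SVP in the gas phase for the methylthio member, -3.5 kcal/mol, is lower than that for the hydroxymethyl member, -1.6 kcal/mol. The size of the gap: the blind forecast of 2.5 kcal/mol for the gap by which the methylthio member would lie below the other, both barriers taken in electronic energy above the separated molecules at ωB97M-V/def2-TZVP//B3LYP-D3(BJ)/def2-SVP in the gas phase, came out 0.6 kcal/mol too large, which counts as a hit. Stated from one member to the other, the barrier in electronic energy above the separated molecules at ωB97M-V/def2-TZVP//B3LYP-D3(BJ)/def2-SVP in the gas phase of the methylthio member lies 1.9 kcal/mol below that of the hydroxymethyl member.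

Each member passes through a transition state in which the reacting atoms form a ring of five atoms. The bond to ask about next is C1-C8, which ends on the atom carrying the varied group. C1-C8 at the transition state of the hydroxymethyl member, 2.60 Å, is shorter than that bond at the transition state of the methylthio member, 2.71 Å. Next comes C6-C4, the bond on the methyl-bearing alkyne carbon. The bond orders are of Wiberg's kind, in the IAO basis, at B3LYP-D3(BJ)/def2-SVP. The two members are about the same in the C6-C4 distance and the mean share of their change in bond order that the two forming bonds have made, all at the transition state. C1-C8 at the transition state of the hydroxymethyl member, 2.60 Å, is longer than C6-C4, 2.53 Å, and at the transition state of the hydroxymethyl member, C6-C4 and C1-C8 are about equally far along. C6-C4 at the transition state of the methylthio member, 2.53 Å, is shorter than C1-C8, 2.71 Å, and at the transition state of the methylthio member, C6-C4 and C1-C8 are about equally far along.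

How evenly the two bonds change is the next question. The synchronicity at the transition state of the hydroxymethyl member, 0.93, is larger than that at the transition state of the methylthio member, 0.85. The transition state is early in both members.

The methylthio member ends at `CSC1=C(C)CN(C)[C@H]1C` and the hydroxymethyl member at `CC1=C(CO)[C@@H](C)N(C)C1`. For these closed rings, the reaction energy in electronic energy between the separate, relaxed molecules of the two sides at ωB97M-V/def2-TZVP//B3LYP-D3(BJ)/def2-SVP in the gas phase for the hydroxymethyl member, -91.6 kcal/mol, and that for the methylthio member, -91.9 kcal/mol, are about the same. For comparison, the barrier in electronic energy above the separated molecules at B3LYP-D3(BJ)/def2-SVP in the gas phase for the hydroxymethyl member, -3.6 kcal/mol, is higher than that for the methylthio member, -5.9 kcal/mol.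

And the C1-C8 distance at the transition state, how does it stand beside the barrier?

In this pair the lower barrier in electronic energy above the separated molecules at ωB97M-V/def2-TZVP//B3LYP-D3(BJ)/def2-SVP in the gas phase goes with the longer C1-C8 distance at the transition state.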